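The forecaster thought at once of a cycloaddition in which a three-atom unit adds across an alkene. That much can be checked against the drawing. The reaction is `Br[C:1]#[N+:6][O-:7].COC(=O)[C:4](OC(C)=O)=[CH2:9]>>COC(=O)[C@@:4]1(OC(C)=O)[C:1](Br)=[N:6][O:7][CH2:9]1`, and partner A is `[O-:7][N+:6]#[C:1]Br`, which bears C1, N6 and O7, and partner B is `[CH2:9]=[C:4](OC(C)=O)C(=O)OC`, which bears C4 and C9. C1-C4 forms and O7-C9 forms, and the product holds a five-membered ring made of C1, N6, O7, C9 and C4. In the drawn structures C1-N6 drops to a double bond and C4-C9 drops to a single bond. C4 bears the ester group and the acetoxy group, C9 is a methylene end, and C1 bears the bromine.

What did the forecaster make of this? The forecaster reasoned that no bond of the reactants is broken outright, so it expected an energy release and a saddle point on the reactant side of the midpoint. It thought that the two groups on C4 would make the approach of C1 costly, and that the contact of C1 with C4 should therefore be the longer of the two. The contact of O7 with the methylene end should be somewhat shorter, in the forecaster's view. The forecaster judged the brominated dipole to be reactive, and it assumed that the complex of the two molecules would be weakly bound. From this it expected a barrier of middling height, and it thought that the building of a quaternary centre at C4 would add something to it. When it had to settle on the look of the saddle point, the forecaster guessed central.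

What has to be known first? The geometry at the saddle point, where the reacting atoms form a ring of five atoms and the carbonyl group of the methyl ester is s-cis to the C4-C9 double bond. For the carbon-carbon contact the optimised structure has C1-C4 at 2.27 Å at the transition state. The forecast of 2.35 Å for C1-C4 came out 0.08 Å too long, which counts as a hit. For reference, the finished ring shows C1-C4 at 1.52 Å at the product end of the path.

What about the other contact? The same structure has O7-C9 at 2.23 Å at the transition state. On this second distance, the forecast of 2.22 Å for O7-C9 came out 0.01 Å too short, which counts as a hit. In the ring as closed the calculation finds O7-C9 at 1.45 Å at the product end of the path.

A distance alone does not tell how much of a bond exists, and a measure has to be fixed beforehand: by bond order is meant the Wiberg bond order in the IAO basis, by charge the IAO charge, at B3LYP-D3(BJ)/def2-SVP. With that measure, the bond order of C1-C4 at the transition state, 0.24, and that of O7-C9, 0.26, are about the same. The bonds that were already there can be asked the same question: the saddle point carries a bond order of 2.07 for C1-N6 at the transition state and a bond order of 1.57 for C4-C9. Is one new bond developed while the other waits? O7-C9 and C1-C4 are about equally far along at the transition state, with a synchronicity of 0.96 at the transition state, and the path has a single stage.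

How far along is the whole event? The two forming bonds have made 27% of their change in bond order on average at the transition state. As to where the saddle point lies, the blind forecast that the transition state would be central does not hold: the transition state is early.

Does charge pass from one molecule to the other on the way? The analysis assigns a net charge of 0.00 e on partner A at the transition state and a net charge of 0.00 e on partner B at the transition state.

Now the energies, and here a sceptic wants the convention before any value: energies are given in electronic energy at M06-2X/def2-TZVP//B3LYP-D3(BJ)/def2-SVP in the gas phase, unless something else is named, and a barrier is counted from the complex of the two partners. What does it cost to bend each molecule into shape? The electronic distortion energy of partner B at B3LYP-D3(BJ)/def2-SVP in the gas phase, 4.8 kcal/mol, is smaller than that of partner A, 16.5 kcal/mol. Against that cost stands an electronic interaction energy of -15.1 kcal/mol between the two distorted partners at the transition state at B3LYP-D3(BJ)/def2-SVP in the gas phase. What lies at the end of the path? The computed profile closes with a -47.0 kcal/mol reaction energy in electronic energy between the minima at the two ends of the path at M06-2X/def2-TZVP//B3LYP-D3(BJ)/def2-SVP in the gas phase. And how high is the climb from the complex? It comes out as a barrier of 17.7 kcal/mol in electronic energy above the complex of the two partners at M06-2X/def2-TZVP//B3LYP-D3(BJ)/def2-SVP in the gas phase. The blind forecast of 16.0 kcal/mol for the barrier in electronic energy above the complex of the two partners at M06-2X/def2-TZVP//B3LYP-D3(BJ)/def2-SVP in the gas phase came out 1.7 kcal/mol too low, which counts as a hit.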